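I start from the drawn reaction of the methoxy member: `COC(=O)[CH-:8][S@@+:5](C)[CH2:2][C:1](OC)=[CH2:4]>>COC(=O)[C@@H:8]([CH2:4][C:1](OC)=[CH2:2])[S:5]C`. The fluoro member is `[CH2:4]=[C:1](F)[CH2:2][S@@+:5](C)[CH-:8]C(=O)OC`. I read off the groups. C8 carries the ester group and is bonded to S5. S5 carries a methyl group and is bonded to C2. S5 has a formal positive charge and C8 a formal negative one. C2 is bonded to C1, and C1 is double-bonded to C4.

What must change? C4-C8 forms. C2-S5 breaks. C1-C2 rises to a double bond. C4-C1 drops to a single bond. S5 ends as a neutral sulfur with its methyl group and C8 attached.

Where is the one change? It sits on C1, the atom that carries the methoxy or the fluoro group. C1 stands on neither the forming bond nor the breaking bond. It stands next to C2 and next to C4.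

What would one expect from this? The forecaster pictured a stretched C2-S5 bond and a cation-like allyl fragment at the transition state. It mistakenly expected the positive charge to sit largely on C1, the middle carbon, though an allyl cation carries its charge on the end carbons, here C2 and C4. From that mistaken premise it reasoned that a lone pair on the group at C1 would ease that charge and lower the barrier. The forecaster judged methoxy a far stronger lone-pair donor than fluoro. It thought that fluoro would also withdraw density from the allyl fragment. The forecaster concluded that the methoxy member would have the lower barrier. It also guessed a size for the gap.

Energies are given in electronic energy at ωB97M-V/def2-TZVP//B3LYP-D3(BJ)/def2-SVP in the gas phase, unless something else is named, and a barrier is counted from the reactant at its lowest located minimum. The blind forecast that the methoxy member would have the lower barrier does not hold: the barrier in electronic energy above the reactant at its lowest located minimum at ωB97M-V/def2-TZVP//B3LYP-D3(BJ)/def2-SVP in the gas phase for the fluoro member, 15.5 kcal/mol, is lower than that for the methoxy member, 19.4 kcal/mol. For the size of the gap, the blind forecast of 2.0 kcal/mol for the gap by which the methoxy member would lie below the other, both barriers taken in electronic energy above the reactant at its lowest located minimum at ωB97M-V/def2-TZVP//B3LYP-D3(BJ)/def2-SVP in the gas phase, came out 5.9 kcal/mol too large. In the calculation, the barrier in electronic energy above the reactant at its lowest located minimum at ωB97M-V/def2-TZVP//B3LYP-D3(BJ)/def2-SVP in the gas phase of the fluoro member lies 3.9 kcal/mol below that of the methoxy member.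

I go to the two transition states now. The charges are IAO charges and the bond orders are of Wiberg's kind, in the IAO basis, at B3LYP-D3(BJ)/def2-SVP. The group on C1 stands next to C2. My next question is C2-S5. C2-S5 at the transition state of the methoxy member, 2.38 Å, is longer than that bond at the transition state of the fluoro member, 2.30 Å. C1 also stands next to C4. Now I ask about C4-C8. C4-C8 at the transition state of the fluoro member, 2.74 Å, is longer than that bond at the transition state of the methoxy member, 2.66 Å.

How do the two bonds stand within each member? At the transition state of the methoxy member, C2-S5 is further along than C4-C8. At the transition state of the fluoro member, C2-S5 is further along than C4-C8. Where on the path do these saddle points lie? The transition state is early in both members.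

Where does the step end? The reaction energy in electronic energy between the separate, relaxed molecules of the two sides at ωB97M-V/def2-TZVP//B3LYP-D3(BJ)/def2-SVP in the gas phase for the methoxy member, -35.6 kcal/mol, and that for the fluoro member, -35.3 kcal/mol, are about the same. I look at the barriers once again: the barrier in electronic energy above the reactant at its lowest located minimum at B3LYP-D3(BJ)/def2-SVP in the gas phase for the methoxy member, 9.8 kcal/mol, is higher than that for the fluoro member, 7.1 kcal/mol.

Now the charges on the two atoms that carry a formal charge as drawn. At C8, the charge on C8 at the transition state of the methoxy member, -0.46 e, and that at the transition state of the fluoro member, -0.48 e, are about the same. At S5, the charge on S5 at the transition state of the fluoro member, 0.56 e, is more positive than that at the transition state of the methoxy member, 0.52 e. Which way does the charge on S5 go with the barrier in this pair?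

In this pair the lower barrier in electronic energy above the reactant at its lowest located minimum at ωB97M-V/def2-TZVP//B3LYP-D3(BJ)/def2-SVP in the gas phase goes with the more positive charge on S5 at the transition state.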